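Start with the bonds that form and break in this step, where an iodochloropurine meets a copper complex of bipyridine and pyrrolidinone: `Clc1n[c:3]([I:2])nc2c1ncn2C[C@H]1COc2ccccc2O1.[Cu:1]<-1(<-[n]2ccccc2-c2cccc[n]21)[N:4]1CCCC1=O>>[Cu:1]<-1([N:4]2CCCC2=O)([I:2])(<-[n]2ccccc2-c2[n]1cccc2)[c:3]1nc(Cl)c2ncn(c2n1)C[C@H]1COc2ccccc2O1`. As the drawing has it, Cu1-C3 and Cu1-I2 form, and C3-I2 breaks. A neural network potential named OrbMol v2 gave both energies and geometries. What sits on the metal? At the start Cu1 bears bipyridine and a deprotonated pyrrolidinone. Both bipyridine nitrogens lend electrons to Cu1, while N4, the ring nitrogen of the five-membered lactam, is bonded to it directly and stands beside the carbonyl. What happens here is the cleavage of an aryl-halogen bond at a neutral copper complex, an oxidative addition. Now look at the other partner. C3 lies in the six-membered ring of the purine, between two ring nitrogens, and that same ring carries the chlorine. A methylene link on the five-membered ring leads to a benzodioxane group. Which atoms move? Watch C3, I2 and Cu1, while the rest of the purine and the benzodioxane group ride along. In the end form, Cu1 carries the purine carbon, the iodine, N4 and bipyridine together.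

The drawing leaves some questions open. Do the partners begin as separate molecules? The two drawn molecules make up one complex at the start. Is the purine already on the metal in that complex? The aryl halide is not yet bound to Cu1 at the start, and its approach is part of the climb. What spin state do you take? All three points were computed as singlets.

Now follow the shape through the three points. What happens to the bond that breaks? C3-I2 is 2.10 Å at the outset, 2.56 Å at the top and 3.04 Å at the finish. And the new bonds? Cu1-C3 is 1.93 Å at the top and 1.88 Å at the finish. Cu1-I2 is 2.48 Å at the top and 2.49 Å at the finish. What about the lactam nitrogen? Cu1-N4 is 1.95 Å at the top and 1.91 Å at the finish. Then read the angles at the metal. The angle C3-Cu1-I2 is 70° at the top and 87° at the finish. At the top the angle N4-Cu1-C3 is 86°, at the finish 80°.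

Now for the energies. OrbMol v2 approximates ωB97M-V/def2-TZVPD; a small network taught at this level on similar steps corrected the electronic energies. Zero-point energy is left out of the electronic energies. Counting starts at the starting form, in gas-phase electronic energy. The path crosses a saddle point 20.6 kcal/mol above the start. One arrangement and conformer of the partners was followed, and a lower one may exist. The end lies 18.5 kcal/mol above the start. From the finish, you face a return barrier of 2.1 kcal/mol. One barrier of the step, forward or back, lies near the error of the method.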